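`FC(F)[CH2:8][OH:9].COc1ccccc1[N:4]=[CH2:2]`

On the board we have a difluoromethyl group right next to C8, and C8 also carries O9 and H8, while O9 carries H9. On the other partner, C2 is a methylene end double bonded to N4, and N4 sits on an aryl ring with a methoxy group ortho to it. The step as drawn is `FC(F)[CH2:8][OH:9].COc1ccccc1[N:4]=[CH2:2]>>FC(F)[CH:8]=[O:9].COc1ccccc1[NH:4][CH3:2]`. As drawn, from left to right, this step is an uncatalysed transfer of two hydrogens from an alcohol to an imine. We read the changes straight off the drawing: H8-C2 and H9-N4 form, while H8-C8 and O9-H9 break. So C8-O9 rises to a double bond, and C2-N4 drops to a single bond.

The forecaster reasoned that the proton transfer would be the easier half. It argued that the hydroxyl should already be polarised and that N4 should be a reasonable proton acceptor. The forecaster expected O9-H9 to stretch and H9-N4 to form well before H8 moved. It reasoned that O9 would then push electron density onto C8 and that C8 would release H8 as a hydride toward C2. The forecaster concluded that the hydride shift would be the more demanding event and would set the barrier. It argued that the difluoromethyl group would weaken the hydridic character of C8 and raise the barrier. The forecaster pictured the proton largely across and the hydride partway at the saddle point, and it expected a central transition state. The forecaster concluded that both transfers would pass through one concerted stage.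

Now we turn to the calculation. What follows is electronic energy at B3LYP-D3(BJ)/def2-SVP in the gas phase, with each barrier counted from the complex of the two partners, wherever nothing else is named. The bond orders are of Wiberg's kind, in the IAO basis.

We start by watching H9 between O9 and N4, and H8 between C8 and C2. 25% of the way along the stretch of the path in which the bonds change, the electronic energy at B3LYP-D3(BJ)/def2-SVP in the gas phase lies 28.1 kcal/mol above the complex of the two partners; H8-C2 measures 1.71 Å (bond order 0.16), H9-N4 measures 1.23 Å (0.48), H8-C8 measures 1.17 Å (0.76), O9-H9 measures 1.27 Å (0.41).

Where does the transition state lie? The transition state lies at 37% of the stretch of the path in which the bonds change. Next, the balance across the saddle point: the blind forecast that the transition state would be central holds: at the transition state the four forming and breaking bonds stand, on average, at 52% of their change in bond order; under 40% counts as early and over 60% as late, so it is central; the per cent of the stretch measures something else, the place on the way. For H9, at the transition state, O9-H9 and H9-N4 are about equally far along. For H8, at the transition state, H8-C8 and H8-C2 are about equally far along.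

How high is the saddle point? The calculation gives a barrier of 36.0 kcal/mol at ωB97M-V/def2-TZVP//B3LYP-D3(BJ)/def2-SVP in the gas phase, in electronic energy, above the complex of the two partners. Right beside it stands a barrier of 31.1 kcal/mol at B3LYP-D3(BJ)/def2-SVP in the gas phase, in electronic energy, above the complex of the two partners. The blind forecast of 36.0 kcal/mol for the barrier in electronic energy above the complex of the two partners at B3LYP-D3(BJ)/def2-SVP in the gas phase lies 4.9 kcal/mol over the calculated value.

Do the bonds change together or one after the other? The blind forecast that H9-N4 would change before H8-C8 along the path holds: along the path H9-N4 changes before H8-C8. Looking at those two bonds, H9-N4 has made half of its change by 27% of the stretch of the path in which the bonds change, and H8-C8 has made half of its change by 44% of that stretch. Along the path O9-H9 changes before H8-C8. For the profile as a whole, the blind forecast that the path would run in one stage holds: the path runs in one stage.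

Now we look again at H8 and H9, each with its old partner and its new one. 99% of the way along the stretch of the path in which the bonds change, the electronic energy at B3LYP-D3(BJ)/def2-SVP in the gas phase lies 11.6 kcal/mol above the complex of the two partners; H8-C2 measures 1.12 Å (bond order 0.89), H9-N4 measures 1.01 Å (0.87), H8-C8 measures 2.04 Å (0.05), O9-H9 measures 1.92 Å (0.04). From the point at 99% of that stretch the energy has 8.4 kcal/mol yet to fall to the minimum at the product end of the path. We close on a 3.2 kcal/mol reaction energy at B3LYP-D3(BJ)/def2-SVP in the gas phase, in electronic energy, between the minima at the two ends of the path.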